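How much energy does this step demand, and how much of it comes back? The reaction as drawn is `c1(c(O)c(=O)c(c(-c2cc([CH:3]=[O:4])ccc2)cc1)O)O.N1([C:2]SC(C)=C1C)C.CO>>Oc1c(=O)c(O)c(O)ccc1-c1cccc(c1)[C@H:3]([c:2]1sc(C)c(C)[n+]1C)[O-:4].CO`. What happens here is an addition of an N-heterocyclic carbene to an aldehyde, with methanol beside the oxygen.

Begin with what the drawing shows. The substrate carries a seven-membered ring with a ketone oxygen and three hydroxyl groups, linked to a benzene ring. That benzene ring holds the aldehyde group, in which C3 bears a hydrogen and is double-bonded to O4. In the trimethylthiazolylidene, C2 has two ring neighbours, a nitrogen and a sulfur, and carries no hydrogen. Methyl groups stand on the ring nitrogen and on the two other ring carbons. In the product, C3-C2 forms and O4-C3 turns into a single bond. There, O4 bears a negative formal charge and the ring nitrogen a positive one. The methanol is drawn unchanged on both sides.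

What has to be known next is the geometry of the saddle point: how close do C2 and C3 stand there? The computation gives C3-C2 of length 2.07 Å in the transition state, with C3-C2 of length 1.54 Å at the product end. A distance alone says nothing about electron sharing, and that needs a second measure. Bond orders are of Wiberg's kind, taken from GFN2-xTB. In those terms, what do the two bonds look like at the saddle point? The optimised structure shows C3-C2 with a bond order of 0.36 at the saddle and O4-C3 with a bond order of 1.58.

Now the opening question can be taken up. For the energies, the zero is the minimum on the reactant side, in gas-phase electronic energy; at the start of the path the molecules lie together as one complex. The source of both energies and geometries is a neural network potential named OrbMol v2. The potential was fitted to ωB97M-V with def2-TZVPD. A small network taught on like steps at the potential's target DFT level adjusted the electronic energies and left the geometries unchanged. How high is the saddle point? The answer is a barrier that comes to 4.5 kcal/mol. And where does the step finish? This step comes with a -4.8 kcal/mol reaction energy, from one end of the path to the other, the products staying together as one complex. The barrier is counted from one conformer and arrangement of the partners, and a lower one may exist. A hydrogen bond that is not drawn joins a hydroxyl hydrogen of the methanol to O4 at all three points.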